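In the drawing `C[S@:6](=[N:3]C(=O)C1CC1)[C:7](C)(C)[CH3:2]>>C[S:6][NH:3]C(=O)C1CC1.C[C:7](C)=[CH2:2]` the bonds to make and break are plain to see: H2-N3 forms, H2-C2 breaks and C7-S6 breaks. S6 carries a methyl group, the tert-butyl carbon C7 and a double bond to N3, and N3 bears the cyclopropyl carbonyl group. C2 is one of the three methyl carbons on C7, and H2 sits on C2. On the right-hand side the former H2 stands on N3, C7 has parted from S6, N3-S6 is a single bond, and C2-C7 is a double bond.

As drawn, from left to right, this step is a syn elimination of a sulfilimine over five centres, the nitrogen taking the beta hydrogen, giving an alkene and a sulfenamide.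

I want two answers here. How high is the barrier, and how far does that figure differ from one level to another? And what sign does the balance between the two sides carry at each level? The saddle point and the minima on both sides were optimised at B3LYP-D3(BJ)/def2-SVP, and every other level below is a single point on those geometries. Energies are given in electronic energy at B3LYP-D3(BJ)/def2-SVP in the gas phase and a barrier is counted from the reactant at its lowest located minimum, unless something else is named. The step costs a 20.6 kcal/mol barrier above the reactant at its lowest located minimum, in electronic energy at B3LYP-D3(BJ)/def2-SVP in the gas phase. Between the two sides the calculation finds a reaction energy that comes to -3.1 kcal/mol between the separate, relaxed molecules of the two sides, in electronic energy at B3LYP-D3(BJ)/def2-SVP in the gas phase.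

Now swap the basis set and keep the rest, which brings us to B3LYP-D3(BJ)/6-31G(d). The step comes out with a 23.6 kcal/mol barrier above the reactant at its lowest located minimum, in electronic energy at B3LYP-D3(BJ)/6-31G(d)//B3LYP-D3(BJ)/def2-SVP in the gas phase. The two sides stand at a reaction energy that comes to -0.3 kcal/mol between the separate, relaxed molecules of the two sides, in electronic energy at B3LYP-D3(BJ)/6-31G(d)//B3LYP-D3(BJ)/def2-SVP in the gas phase. With B3LYP-D3(BJ)/def2-SVP as the reference, B3LYP-D3(BJ)/6-31G(d)//B3LYP-D3(BJ)/def2-SVP gives a barrier, counted from the reactant at its lowest located minimum, that is 3.0 kcal/mol higher, in electronic energy in the gas phase.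

Next the basis set of the geometry stays and another method takes over, beginning with PBE0-D3(BJ)/def2-SVP. This single point carries a 23.2 kcal/mol barrier above the reactant at its lowest located minimum, in electronic energy at PBE0-D3(BJ)/def2-SVP//B3LYP-D3(BJ)/def2-SVP in the gas phase. For the two sides it gives a reaction energy that comes to 1.2 kcal/mol between the separate, relaxed molecules of the two sides, in electronic energy at PBE0-D3(BJ)/def2-SVP//B3LYP-D3(BJ)/def2-SVP in the gas phase. With B3LYP-D3(BJ)/def2-SVP as the reference, PBE0-D3(BJ)/def2-SVP//B3LYP-D3(BJ)/def2-SVP gives a barrier, counted from the reactant at its lowest located minimum, that is 2.6 kcal/mol higher, in electronic energy in the gas phase.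

The same basis set serves for ωB97X-D/def2-SVP. Here the step shows a 25.8 kcal/mol barrier above the reactant at its lowest located minimum, in electronic energy at ωB97X-D/def2-SVP//B3LYP-D3(BJ)/def2-SVP in the gas phase. The two sides come to a reaction energy that comes to -3.9 kcal/mol between the separate, relaxed molecules of the two sides, in electronic energy at ωB97X-D/def2-SVP//B3LYP-D3(BJ)/def2-SVP in the gas phase. With B3LYP-D3(BJ)/def2-SVP as the reference, ωB97X-D/def2-SVP//B3LYP-D3(BJ)/def2-SVP gives a barrier, counted from the reactant at its lowest located minimum, that is 5.2 kcal/mol higher, in electronic energy in the gas phase.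

The final single point swaps method and basis set both: M06-2X/6-311+G(d,p). The step carries a 28.5 kcal/mol barrier above the reactant at its lowest located minimum, in electronic energy at M06-2X/6-311+G(d,p)//B3LYP-D3(BJ)/def2-SVP in the gas phase. For the two sides the calculation has a reaction energy that comes to -2.8 kcal/mol between the separate, relaxed molecules of the two sides, in electronic energy at M06-2X/6-311+G(d,p)//B3LYP-D3(BJ)/def2-SVP in the gas phase. With B3LYP-D3(BJ)/def2-SVP as the reference, M06-2X/6-311+G(d,p)//B3LYP-D3(BJ)/def2-SVP gives a barrier, counted from the reactant at its lowest located minimum, that is 7.9 kcal/mol higher, in electronic energy in the gas phase.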